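The question asks what barrier this step has, how it stands among the steps of its class, and what to allow for on a next step of that class. In `C/[N:2]=[C:5](\c1ccc(Cl)cc1)[O:8][C:4](C)=O>>C[N:2]([C:5](c1ccc(Cl)cc1)=[O:8])[C:4](C)=O`, a methyl group sits on N2, a para-chlorophenyl ring sits on C5, and a methyl group and a carbonyl oxygen sit on C4. The step drawn here, read from left to right, is a Mumm rearrangement. The drawn reactant and product hold the same atoms, and no second molecule takes part. In the reactant, `C/[N:2]=[C:5](/[O:8][C:4](C)=O)c1ccc(Cl)cc1`, the atoms N2, C5, O8 and C4 stand in an open chain in that order. N2 is joined to C5 by a double bond and to its methyl group by a single bond, and it has no bond to C4. C5 is bonded to N2, to O8 and to one carbon of the benzene ring, which carries a chlorine atom para to that link. O8 has two single bonds, one to C5 and one to C4. C4 is the carbonyl carbon of an acetyl group, with a double bond to an oxygen atom that bears no label. N2-C4 forms and O8-C4 breaks, so the acetyl group passes from O8 to N2. C5-O8 rises to a double bond, and C5-N2 drops to a single bond. No bond to the chlorine atom, the benzene ring or either methyl group changes. In the product, `C[C:4](=O)[N:2](C)[C:5](=[O:8])c1ccc(Cl)cc1`, N2 bears three carbon atoms, namely the methyl carbon, C4 and C5, and C5 has a new carbonyl group with O8. Both barriers are electronic energies in the gas phase, counted from the reactant at its lowest located minimum, on geometries from B3LYP-D3(BJ)/def2-SVP. +0.6 kcal/mol: by so much this step's barrier moves from B3LYP-D3(BJ)/def2-SVP, 17.2 kcal/mol, to B3LYP-D3(BJ)/def2-TZVP, 17.8 kcal/mol. The class's own record, 110 steps computed alike: a median move of -0.1 kcal/mol, eight of ten from -0.6 kcal/mol to +0.5 kcal/mol: this step lies over the upper end of that span. A small median move, -0.1 kcal/mol: what counts on a next step of this class computed alike is the allowance, 0.6 kcal/mol around the barrier at B3LYP-D3(BJ)/def2-SVP with the median added: it held in eight of ten or more of these steps. This step's own sum, 17.1 kcal/mol, misses its barrier at B3LYP-D3(BJ)/def2-TZVP by 0.7 kcal/mol: more than the allowance; without the median added the miss is 0.6 kcal/mol; this step is itself among the 110 steps counted.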